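Student: How high is the barrier when `CC(=O)[C@H](N)[C@@H](C)N` splits in one step into `C/C=C/N` and `CC(N)=O`, and what does the transition state look like?

Tutor: Let us begin as somebody would who has only the drawings. The forecaster thought at once of an acetyl group that would migrate from carbon to nitrogen. It reasoned that the amine nitrogen would have to reach round to the carbonyl carbon within a small ring of reacting atoms. The forecaster argued that overlap for the new bond should be poor while two strong sigma bonds are given up, so the cost should be high. Some help was expected from the groups present. The forecaster pictured the amino group on the neighbouring carbon feeding the developing double bond, and it thought the carbonyl oxygen would make its carbon a good target for the lone pair. The methyl group was thought to add a little to the incipient alkene. The forecaster judged that the ring should keep every changing bond at a middling stage, so the saddle point would be central. Both breaking bonds were expected to be clearly stretched, the carbon-carbon one the longer.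

Now the drawings with their labels: `C[C:9](=O)[C@H:8](N)[C@@H:1](C)[NH2:5]>>C/[CH:1]=[CH:8]/N.C[C:9](=O)[NH2:5]`. C9-N5 forms. C8-C9 breaks and C1-N5 breaks. C8-C1 rises to a double bond. The reacting atoms make a ring of four atoms.

Take the geometry next, bond by bond. For the carbon-carbon bond the optimised structures show a C8-C9 distance of 1.54 Å at the reactant end of the path and a C8-C9 distance of 2.05 Å at the transition state. On this length, the forecast of 2.10 Å for C8-C9 came out 0.05 Å too long, which counts as a hit. The bond from the amine nitrogen to its carbon has a C1-N5 distance of 1.46 Å at the reactant end of the path and a C1-N5 distance of 1.91 Å at the transition state. The forecast of 2.00 Å for C1-N5 came out 0.09 Å too long, which counts as a hit. The new bond stands at a C9-N5 distance of 1.57 Å, on its way to a C9-N5 distance of 1.37 Å at the product end of the path.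

How far have the bonds come? A word on terms: by bond order is meant the Wiberg bond order in the IAO basis, by charge the IAO charge, at B3LYP-D3(BJ)/def2-SVP. In the calculation C9-N5 has made 65% of its change in bond order at the transition state, C8-C9 has made 56% of its change in bond order and C1-N5 has made 54% of its change in bond order. Averaged, the three forming and breaking bonds have made 58% of their change in bond order on average. The saddle point also has a synchronicity of 0.94 at the transition state, and along the path the bonds change in one stage. As to where the saddle point lies between the two ends, the blind forecast that the transition state would be central holds: the transition state is central.

That leaves your question about the height. The convention comes before any energy: the level is ωB97M-V/def2-TZVP//B3LYP-D3(BJ)/def2-SVP in the gas phase and the energies are given in electronic energy, unless something else is named; a barrier is counted from the minimum at the reactant end of the path. Between the two ends the calculation finds a -4.5 kcal/mol reaction energy in electronic energy between the minima at the two ends of the path at ωB97M-V/def2-TZVP//B3LYP-D3(BJ)/def2-SVP in the gas phase. The climb was evaluated with three functionals on one geometry. One gives a barrier in electronic energy above the minimum at the reactant end of the path at B3LYP-D3(BJ)/def2-SVP in the gas phase that comes to 57.4 kcal/mol. Another gives a barrier in electronic energy above the minimum at the reactant end of the path at M06-2X/def2-TZVP//B3LYP-D3(BJ)/def2-SVP in the gas phase that comes to 61.7 kcal/mol. The reference functional yields a barrier in electronic energy above the minimum at the reactant end of the path at ωB97M-V/def2-TZVP//B3LYP-D3(BJ)/def2-SVP in the gas phase that comes to 61.6 kcal/mol. For the height, then, the blind forecast of 45.0 kcal/mol for the barrier in electronic energy above the minimum at the reactant end of the path at ωB97M-V/def2-TZVP//B3LYP-D3(BJ)/def2-SVP in the gas phase came out 16.6 kcal/mol too low.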